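What does this step do to its atoms, and what can I carry from it to a further step of the same kind?

Start with the groups around the reacting atoms, in the drawing: `O=C[C@]1(c2ccccc2)C[C@@H:6]2[C:8](=O)[O:3][C@H:4]1[CH:1]=[CH:7]2>>O=[C:8]=[O:3].O=C[C@]1(c2ccccc2)C[CH:6]=[CH:7][CH:1]=[CH:4]1`. The step drawn here, read from left to right, is a retro-Diels-Alder loss of carbon dioxide from the bicyclic adduct of a 2-pyrone and an alkene.

On the left stands one molecule, a bicycle with C4 and C6 as its bridgeheads. Three bridges of two atoms each join them. One is C8 with O3, an ester link. One is C1 with C7, joined by a double bond. The third is a methylene group and the ring carbon that bears a phenyl group and a formyl group. C4 carries one hydrogen and is bonded to O3, to C1 and to that substituted ring carbon, which has no hydrogen. C6 carries one hydrogen and is bonded to the carbonyl carbon C8, to C7 and to the methylene group. C1 and C7 carry one hydrogen each.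

On the right stand two separate molecules. One is carbon dioxide, built from C8, O3 and the carbonyl oxygen. The other is a six-membered carbon ring with two double bonds joined through one single bond, and it bears the phenyl and formyl groups on its one ring carbon without hydrogen.

Two bonds break: C6-C8 and C4-O3. No pair of atoms that stands apart on the left is bonded on the right. C6-C7 rises to a double bond, and C1-C4 rises to a double bond. C7-C1 drops to a single bond. O3-C8 rises to a double bond.

By reaction energy is meant the difference between the separate, relaxed molecules of the two sides; the geometries come from B3LYP-D3(BJ)/def2-SVP and stay the same at both levels; electronic energies in the gas phase are used throughout. This step's reaction energy is -4.5 kcal/mol at B3LYP-D3(BJ)/def2-SVP and -3.3 kcal/mol at ωB97M-V/def2-TZVP: the reaction energy shifts by +1.2 kcal/mol. Within the class, over 384 counted steps, the shift has its median at +1.5 kcal/mol; +0.7 kcal/mol to +2.7 kcal/mol holds eight of ten; among those counted, this step lies inside that span. With a further step of this class in hand, add 1.5 kcal/mol to the value at B3LYP-D3(BJ)/def2-SVP, and the result estimates that step's reaction energy at ωB97M-V/def2-TZVP, give or take 1.2 kcal/mol, as far as that span reaches from the median; the margin is on the shift between the two levels alone, not on how accurate either level is. Applied to this step, the rule turns -4.5 kcal/mol into -3.0 kcal/mol (plus 1.5 kcal/mol), against -3.3 kcal/mol at ωB97M-V/def2-TZVP, 0.3 kcal/mol away, inside the margin.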